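Bonds to make in `CCC[c:4]1[n:2][n:7][cH:1][n:5][n:11]1.[CH:6]#[CH:8]>>CCC[C@:4]12[N:2]=[N:7][C@H:1]([N:5]=[N:11]1)[CH:8]=[CH:6]2`: C4-C6 and C1-C8, the two new carbon-carbon links from the ring to the alkyne carbons. Nothing is drawn as breaking. The rest is rewiring inside the six-membered ring of `CCC[c:4]1[n:2][n:7][cH:1][n:5][n:11]1` and in the alkyne. Each of C4-N2, C4-N11, N7-C1 and N5-C1 drops to a single bond, and each of N2-N7 and N11-N5 rises to a double bond. C6-C8 goes from a triple bond to a double bond as drawn. C4 keeps its propyl group and C1 its hydrogen. In the product, C4 and C1 are the bridgeheads of a bicyclic cage, joined by three bridges of two atoms each: N2 and N7, N11 and N5, C6 and C8.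

The step drawn here, read from left to right, is a Diels-Alder reaction of an azine with an alkyne.

The saddle point and the minima on both sides were optimised at B3LYP-D3(BJ)/def2-SVP, and every other level below is a single point on those structures. Open questions for these notes: how high is the barrier to this saddle point, what does the reaction energy come to, and how far do both numbers differ from level to level?

Unless something else is named, barriers are counted from the separated molecules and given in electronic energy, in the gas phase, at B3LYP-D3(BJ)/def2-SVP. On that footing the step faces a 13.8 kcal/mol barrier in electronic energy above the separated molecules at B3LYP-D3(BJ)/def2-SVP in the gas phase. Between its two sides stands a reaction energy that comes to -41.7 kcal/mol in electronic energy between the separate, relaxed molecules of the two sides at B3LYP-D3(BJ)/def2-SVP in the gas phase.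

Now the single points, taken name by name, with the basis sets of a name in turn. The round starts with a 19.1 kcal/mol barrier in electronic energy above the separated molecules at B3LYP/6-31G(d)//B3LYP-D3(BJ)/def2-SVP in the gas phase. For the two sides, the calculation has a reaction energy that comes to -38.3 kcal/mol in electronic energy between the separate, relaxed molecules of the two sides at B3LYP/6-31G(d)//B3LYP-D3(BJ)/def2-SVP in the gas phase. Written as a shift, going from B3LYP-D3(BJ)/def2-SVP to B3LYP/6-31G(d)//B3LYP-D3(BJ)/def2-SVP, in electronic energy in the gas phase, raises the barrier, counted from the separated molecules, by 5.3 kcal/mol.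

The next single point has a 14.0 kcal/mol barrier in electronic energy above the separated molecules at M06-2X/6-31G(d)//B3LYP-D3(BJ)/def2-SVP in the gas phase. Its counterpart for the whole step is a reaction energy that comes to -44.8 kcal/mol in electronic energy between the separate, relaxed molecules of the two sides at M06-2X/6-31G(d)//B3LYP-D3(BJ)/def2-SVP in the gas phase. As a shift, going from B3LYP-D3(BJ)/def2-SVP to M06-2X/6-31G(d)//B3LYP-D3(BJ)/def2-SVP, in electronic energy in the gas phase, moves the barrier, counted from the separated molecules, by 0.2 kcal/mol: the two values count as about the same.

The same name with another basis set has a 17.5 kcal/mol barrier in electronic energy above the separated molecules at M06-2X/def2-TZVP//B3LYP-D3(BJ)/def2-SVP in the gas phase. The whole step comes to a reaction energy that comes to -38.4 kcal/mol in electronic energy between the separate, relaxed molecules of the two sides at M06-2X/def2-TZVP//B3LYP-D3(BJ)/def2-SVP in the gas phase. As a shift, going from B3LYP-D3(BJ)/def2-SVP to M06-2X/def2-TZVP//B3LYP-D3(BJ)/def2-SVP, in electronic energy in the gas phase, raises the barrier, counted from the separated molecules, by 3.7 kcal/mol.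

The last name on my list comes with an 18.9 kcal/mol barrier in electronic energy above the separated molecules at ωB97X-D/6-311+G(d,p)//B3LYP-D3(BJ)/def2-SVP in the gas phase. For the two sides there is a reaction energy that comes to -40.3 kcal/mol in electronic energy between the separate, relaxed molecules of the two sides at ωB97X-D/6-311+G(d,p)//B3LYP-D3(BJ)/def2-SVP in the gas phase. As a shift, going from B3LYP-D3(BJ)/def2-SVP to ωB97X-D/6-311+G(d,p)//B3LYP-D3(BJ)/def2-SVP, in electronic energy in the gas phase, raises the barrier, counted from the separated molecules, by 5.1 kcal/mol.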